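Start with the groups, and read them off `C[C:6](=O)[O:3]/[CH:1]=[CH:2]\[C:9](c1ccc(F)cc1)=[O:7]>>C[C:6](=O)[O:7]/[C:9](c1ccc(F)cc1)=[CH:2]\[CH:1]=[O:3]`. What sits on the reacting atoms? On the left, O3 carries an acetyl group whose carbonyl carbon is C6, and C6 also bears a methyl group and its own carbonyl oxygen. O3 is attached to C1, a vinylic carbon with one hydrogen. C1 is double-bonded to C2, which also has one hydrogen, and C2 is attached to C9. C9 is a ketone carbon: it holds O7 by a double bond and bears a fluorophenyl group. You will see the double bond drawn with O3 and C9 on one side. So you have an ester oxygen at one end of a carbon chain and a ketone oxygen at the other, with four bonds linking O3 to O7 through C1, C2 and C9.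

Now look at the right-hand side. Where has the acetyl group gone? It stands on O7, and O3 has become an aldehyde oxygen on C1. So O7-C6 forms and O3-C6 breaks in this step. What must happen to the bonds of the chain? C9-C2 rises to a double bond and O7-C9 drops to a single bond. C1-O3 rises to a double bond and C2-C1 drops to a single bond. The fluorophenyl group stays on C9, and the acetyl group keeps its methyl group and its carbonyl oxygen. One acetyl group passes from one oxygen to the other, and the double bonds of the chain trade places. How high is the barrier for that move?

Each number in a solvent rests on single points at the gas-phase geometries, in electronic energy at B3LYP-D3(BJ)/def2-SVP, and is set against the gas phase; the barrier is counted from the minimum at the reactant end of the path; up to 0.5 kcal/mol counts as about the same. For this acetyl transfer the calculation finds a barrier of 12.1 kcal/mol in the gas phase. Acetonitrile raises the barrier by 0.4 kcal/mol in the conductor-like model and leaves it unchanged to the tenth of a kcal/mol in SMD: both count as about the same as in the gas phase. Toluene raises the barrier by 0.2 kcal/mol in the conductor-like model and lowers it by 0.2 kcal/mol in SMD: both count as about the same as in the gas phase. Between the two solvents in the conductor-like model the barrier differs by 0.2 kcal/mol, which counts as about the same. By charge is meant the IAO charge. The labelled atoms are the acetyl carbon C6, the two oxygens O3 and O7, and the chain carbons C1, C2 and C9, and the bonds that change at them are O7-C6, O3-C6, C9-C2, C1-O3, O7-C9 and C2-C1. At the transition state the labelled atoms bear 0.14 e more charge, signs aside, than at the reactant end of the path. Of every 100 steps computed alike whose labelled atoms bear over 0.10 e more charge, signs aside, at the transition state, acetonitrile in the conductor-like model lowers the barrier in 64, leaves it about the same in 21 and raises it in 15: this step is one of the 21 with about the same barrier; in SMD acetonitrile leaves this step's barrier about the same.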